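`O=[c:5]1[o:1][n:2][c:8](-[c:9]2ccc(C3OCCO3)nc2)[o:4]1`

Let us start with what is drawn on the board. The five-membered ring holds O1, N2, C8, O4 and C5. C5 carries the exocyclic carbonyl oxygen and stands between the two ring oxygens, O1 and O4, while N2 is joined to O1 on one side and to C8 on the other. C8 carries the pyridine ring through C9, and that pyridine ring also bears a dioxolane ring. The step as drawn is `O=[c:5]1[o:1][n:2][c:8](-[c:9]2ccc(C3OCCO3)nc2)[o:4]1>>O=[C:5]=[O:1].c1c[c:9]([N:2]=[C:8]=[O:4])cnc1C1OCCO1`.

As drawn, from left to right, this step is a loss of carbon dioxide from a dioxazolone to an isocyanate (the Lossen type).

Reading across the arrow, C9-N2 forms, while C9-C8, N2-O1 and C5-O4 break. That makes one new bond and three broken ones. C8-O4 rises to a double bond in the isocyanate, and O1-C5 rises to a double bond in the carbon dioxide.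

We located the saddle point of this step and the minima on both sides at B3LYP-D3(BJ)/def2-SVP, and every other level here is a single point on those geometries. So what do we want to know? How high is this saddle point at the level of its own geometry? What barrier does each of the other levels give, and how far does each number stand from the first? What reaction energy belongs to each level?

Energies are given in electronic energy at B3LYP-D3(BJ)/def2-SVP in the gas phase, unless something else is named, and a barrier is counted from the reactant at its lowest located minimum. The calculation gives a barrier of 42.1 kcal/mol in electronic energy above the reactant at its lowest located minimum at B3LYP-D3(BJ)/def2-SVP in the gas phase. We take the levels in the order of their names, one functional with its two basis sets, then the next functional, then the last. The first single point yields a barrier of 37.7 kcal/mol in electronic energy above the reactant at its lowest located minimum at B3LYP-D3(BJ)/def2-TZVP//B3LYP-D3(BJ)/def2-SVP in the gas phase. Next on the board is a barrier of 49.6 kcal/mol in electronic energy above the reactant at its lowest located minimum at PBE0-D3(BJ)/def2-SVP//B3LYP-D3(BJ)/def2-SVP in the gas phase. The third single point brings a barrier of 46.9 kcal/mol in electronic energy above the reactant at its lowest located minimum at PBE0-D3(BJ)/def2-TZVP//B3LYP-D3(BJ)/def2-SVP in the gas phase. The fourth brings a barrier of 45.6 kcal/mol in electronic energy above the reactant at its lowest located minimum at ωB97X-D/def2-TZVP//B3LYP-D3(BJ)/def2-SVP in the gas phase.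

Now the reaction energies, in the same order. We begin with a reaction energy in electronic energy between the separate, relaxed molecules of the two sides at B3LYP-D3(BJ)/def2-SVP in the gas phase that comes to -41.9 kcal/mol. Beside it we write a reaction energy in electronic energy between the separate, relaxed molecules of the two sides at B3LYP-D3(BJ)/def2-TZVP//B3LYP-D3(BJ)/def2-SVP in the gas phase that comes to -46.1 kcal/mol. The next line has a reaction energy in electronic energy between the separate, relaxed molecules of the two sides at PBE0-D3(BJ)/def2-SVP//B3LYP-D3(BJ)/def2-SVP in the gas phase that comes to -36.7 kcal/mol. Under that comes a reaction energy in electronic energy between the separate, relaxed molecules of the two sides at PBE0-D3(BJ)/def2-TZVP//B3LYP-D3(BJ)/def2-SVP in the gas phase that comes to -38.2 kcal/mol. The board then takes a reaction energy in electronic energy between the separate, relaxed molecules of the two sides at ωB97X-D/def2-TZVP//B3LYP-D3(BJ)/def2-SVP in the gas phase that comes to -43.7 kcal/mol.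

Back to the barrier, and to each single point set against the level of the geometry. In electronic energy in the gas phase, the change from B3LYP-D3(BJ)/def2-SVP to B3LYP-D3(BJ)/def2-TZVP//B3LYP-D3(BJ)/def2-SVP lowers the barrier, counted from the reactant at its lowest located minimum, by 4.4 kcal/mol. For the next level on our board, in electronic energy in the gas phase, the change from B3LYP-D3(BJ)/def2-SVP to PBE0-D3(BJ)/def2-SVP//B3LYP-D3(BJ)/def2-SVP raises the barrier, counted from the reactant at its lowest located minimum, by 7.5 kcal/mol. With the second basis set of that pair, in electronic energy in the gas phase, the change from B3LYP-D3(BJ)/def2-SVP to PBE0-D3(BJ)/def2-TZVP//B3LYP-D3(BJ)/def2-SVP raises the barrier, counted from the reactant at its lowest located minimum, by 4.8 kcal/mol. For the remaining level, in electronic energy in the gas phase, the change from B3LYP-D3(BJ)/def2-SVP to ωB97X-D/def2-TZVP//B3LYP-D3(BJ)/def2-SVP raises the barrier, counted from the reactant at its lowest located minimum, by 3.5 kcal/mol.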